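Start with what the drawing shows. In the reactant `[H]/N=[CH:8]/[C:6](=[CH:9]\C(=C)C)[NH2:4]` the carbon C6 carries three things: the amino nitrogen N4, the aldimine carbon C8, and a double bond to C9. C9 in turn bears one hydrogen and the isopropenyl group. In the product `[H]/N=[CH:8]/[CH:9](C(=C)C)[C-:6]=[NH2+:4]` the aldimine carbon sits on C9, which now has four single bonds, and C6 keeps only two neighbours, C9 and N4, drawn with a negative charge on carbon and a positive charge on nitrogen.

Four bonds change in this step. C9-C8 forms. C6-C8 breaks. As drawn, C6-C9 drops to a single bond and C6-N4 rises to a double bond. The three carbons C6, C8 and C9 make up a ring of three atoms at the transition state, so the aldimine group shifts from one end of the former double bond to the other.

What would one expect from the structures alone? The forecaster pictured a bridged arrangement with C8 partly bonded to both carbons. It reasoned that the migrating group would slide across, so that the loss of the old bond and the closing of the new one should be coupled and happen together. The forecaster expected a single transition state with a direct descent into the product and no plateau between. The forecaster argued that a carbon-carbon pi bond would be given up for a lone pair on carbon, so the step should cost a good deal of energy. It thought that the reverse shift should be easy, so the forward barrier should lie close to the energy of the product. The forecaster concluded that the transition state should be late, near the product.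

Now the path itself, and two conventions are needed for it. On energies, unless something else is named, an energy here is an electronic energy at B3LYP-D3(BJ)/def2-SVP in the gas phase, and a barrier is counted from the minimum at the reactant end of the path. On bonding, the bond orders are of Wiberg's kind, in the IAO basis and the charges are IAO charges.

How do the two bonds to C8 stand in the middle of the shift? The calculation gives a bridged picture there: at 50% of the stretch of the path in which the bonds change the electronic energy at B3LYP-D3(BJ)/def2-SVP in the gas phase is 61.4 kcal/mol above the minimum at the reactant end of the path, with C9-C8 at 1.77 Å (bond order 0.57), C6-C8 at 1.69 Å (0.65). As for the top of the path, the transition state comes at 52% of the stretch of the path in which the bonds change. On its position, the blind forecast that the transition state would be late does not hold: judged by how far the bond changes have come, the transition state is central.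

How high is that top? The calculation gives a 61.5 kcal/mol barrier in electronic energy above the minimum at the reactant end of the path at B3LYP-D3(BJ)/def2-SVP in the gas phase. The second method, on the same geometry, gives a 62.3 kcal/mol barrier in electronic energy above the minimum at the reactant end of the path at ωB97M-V/def2-TZVP//B3LYP-D3(BJ)/def2-SVP in the gas phase. On the height, the blind forecast of 50.0 kcal/mol for the barrier in electronic energy above the minimum at the reactant end of the path at B3LYP-D3(BJ)/def2-SVP in the gas phase came out 11.5 kcal/mol too low.

The next thing to look at is the product end, where C8 should be settled on its new carbon and the energy tells what is left of the climb. The calculation shows that at 99% of the stretch of the path in which the bonds change the electronic energy at B3LYP-D3(BJ)/def2-SVP in the gas phase is 43.0 kcal/mol above the minimum at the reactant end of the path, with C9-C8 at 1.54 Å (bond order 0.92), C6-C8 at 2.16 Å (0.08). At this level, the transition state lies further above the product end in energy than the forecaster expected.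

Two questions remain. On the course of the path, the blind forecast that the path would run in one stage holds: the path has a single stage. On the sequence of the two bonds to C8, the forecast that the two bonds would change together along the path is one that the numbers lean against: the bond orders in the middle of the shift put the forming of C9-C8 ahead of the breaking of C6-C8, though not by enough on every measure for a firm call.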